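Take the step as drawn: `C=C[N:6]=[N+:3]=[N-:5].C/[CH:2]=[CH:8]\OC(F)(F)F>>C=C[N:6]1[N:3]=[N:5][C@@H:2](C)[C@H:8]1OC(F)(F)F`. The forecaster reasoned at once that the azide unit would add across the carbon-carbon double bond.

The step drawn here, read from left to right, is a 1,3-dipolar cycloaddition of an azide to an alkene.

Partner A is `C=C[N:6]=[N+:3]=[N-:5]`, which bears N3, N5 and N6, and partner B is `C/[CH:2]=[CH:8]\OC(F)(F)F`, which bears C2 and C8.

Start with what the drawing itself offers. In partner A the nitrogen chain runs N6, N3, N5, with the vinyl group on N6 and N5 at the free end. In partner B, C8 bears the oxygen with its trifluoromethyl group, and C2 bears the methyl group. Two bonds form, N6-C8 and N5-C2, so a ring of five atoms closes: N6, N3, N5, C2 and C8. In the product C8-C2 has dropped to a single bond, and N6-N3 has dropped to a single bond as well.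

The forecaster reasoned that the oxygen on C8 should push electrons into the double bond, which would make C2 the nucleophilic end. C8 was thought to be the carbon able to carry developing positive character. The trifluoromethyl group should pull much of that donation away from the double bond, and the forecaster concluded that partner B would be a much weaker donor than an ordinary alkyl enol ether. The vinyl group on N6 should only mildly lower the accepting orbital of the azide. The barrier should then sit above that of a strongly polarized pair and close to that of a plain alkyl alkene with an azide. The forecaster assumed that lost translational and rotational freedom would add to the free energy as well.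

For the geometry, the forecaster expected N5-C2 to be well advanced at the saddle point. N6-C8 was expected to stay longer, because the oxygen should steady C8 and the vinyl group should get in the way at N6. The forecaster judged the transition state central, since both forming bonds should still be long and the ring still open.

Now the calculation, beginning with the overall course of the step. Along the path the bonds change in one stage.

The optimised saddle point has N5-C2 at 2.07 Å at the transition state. The forecast of 2.05 Å for N5-C2 is 0.02 Å shorter than the calculated value and counts as a hit.

Its partner bond appears as N6-C8 at 2.19 Å. The forecast of 2.35 Å for N6-C8 is 0.16 Å longer than the calculated value.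

The finished ring has N6-C8 at 1.43 Å at the product end of the path and N5-C2 at 1.48 Å.

How far have the bonds come by the saddle point? The charges are IAO charges and the bond orders are of Wiberg's kind, in the IAO basis, at B3LYP-D3(BJ)/def2-SVP. The two forming bonds appear as N6-C8 with a bond order of 0.30 at the transition state and N5-C2 with a bond order of 0.39. Among the bonds already present, the calculation has N6-N3 with a bond order of 1.38, C8-C2 with a bond order of 1.48 and N3-N5 with a bond order of 2.08. N6-C8 has made 30% of its change in bond order, and N5-C2 has made 40% of its change in bond order. The two forming bonds have made 35% of their change in bond order on average. The blind forecast that the transition state would be central does not hold: the saddle point is early.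

Next comes the flow of charge between the two molecules. Partner B has given up 0.10 e of charge at the transition state, and partner A has taken up 0.10 e of charge at the transition state. On the frontier orbitals, the gap from the HOMO of partner B to the LUMO of partner A at B3LYP-D3(BJ)/def2-SVP, 5.9 eV, is smaller than the gap from the HOMO of partner A to the LUMO of partner B at B3LYP-D3(BJ)/def2-SVP, 6.8 eV.

That leaves the energy. Energies are given in free energy (low modes after Grimme, 1 M) at ωB97M-V/def2-TZVP//B3LYP-D3(BJ)/def2-SVP in the gas phase and a barrier is counted from the separated molecules, unless something else is named. Bending each molecule into its saddle-point shape has a price, and the electronic distortion energy of partner A at B3LYP-D3(BJ)/def2-SVP in the gas phase, 23.2 kcal/mol, is larger than that of partner B, 9.3 kcal/mol. The 23.2 kcal/mol of electronic energy to distort partner A, the 9.3 kcal/mol of electronic energy to distort partner B and the electronic interaction energy of -17.9 kcal/mol between them add up to the barrier of 14.6 kcal/mol in electronic energy above the separated molecules at B3LYP-D3(BJ)/def2-SVP in the gas phase.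

Across the whole step the calculation has a reaction energy that comes to -18.4 kcal/mol in free energy (low modes after Grimme, 1 M) between the separate, relaxed molecules of the two sides at ωB97M-V/def2-TZVP//B3LYP-D3(BJ)/def2-SVP in the gas phase.

For the climb itself, the calculation arrives at a barrier of 34.2 kcal/mol in free energy (low modes after Grimme, 1 M) above the separated molecules at ωB97M-V/def2-TZVP//B3LYP-D3(BJ)/def2-SVP in the gas phase. The blind forecast of 30.0 kcal/mol for the barrier in free energy (low modes after Grimme, 1 M) above the separated molecules at ωB97M-V/def2-TZVP//B3LYP-D3(BJ)/def2-SVP in the gas phase lies 4.2 kcal/mol under the calculated value.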